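Two molecules have to be named before anything can be asked of them: partner A is `CCOC(=O)/[CH:4]=[S+:5]/[O-:8]`, which bears C4, S5 and O8, and partner B is `[CH:7]#[C:2]C(F)(F)F`, which bears C2 and C7. Which occupied orbital can reach which empty one? Partner A has the HOMO of partner A at -7.6 eV at B3LYP-D3(BJ)/def2-SVP and the LUMO of partner A at -3.2 eV at B3LYP-D3(BJ)/def2-SVP. Partner B has the HOMO of partner B at -8.9 eV at B3LYP-D3(BJ)/def2-SVP and the LUMO of partner B at -0.3 eV at B3LYP-D3(BJ)/def2-SVP. Which pairing of an occupied with an empty orbital lies closer? The gap from the HOMO of partner B to the LUMO of partner A at B3LYP-D3(BJ)/def2-SVP, 5.7 eV, is smaller than the gap from the HOMO of partner A to the LUMO of partner B at B3LYP-D3(BJ)/def2-SVP, 7.2 eV.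

An orbital gap names no atoms, however, and what has to be known next is what the step does to the structures. The step as drawn: `CCOC(=O)/[CH:4]=[S+:5]/[O-:8].FC(F)(F)[C:2]#[CH:7]>>CCOC(=O)[C@H:4]1[S:5][O:8][CH:7]=[C:2]1C(F)(F)F`. The step drawn here, read from left to right, is a 1,3-dipolar cycloaddition of a sulfine (a thiocarbonyl oxide) to an alkyne. This sulfine has two forms, and this step starts from the one with the larger group on carbon across from the oxygen; its barrier and reaction energy count from that form alone.

Read from the drawing, two bonds form, C4-C2 and O8-C7. C4-S5 drops to a single bond, and the triple bond C2-C7 becomes a double bond. C4 carries the ester group, C2 carries the trifluoromethyl group, and C7 carries a hydrogen. S5 and O8 bear the formal charges in partner A, and the product shows none. C4, S5, O8, C7 and C2 close a ring of five atoms. What does the drawing leave open? How far has each new bond come at the transition state, does either stand further on, and what does the climb cost?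

Lengths are the plainest thing to ask for. The saddle point has C4-C2 at 2.28 Å and O8-C7 at 2.06 Å at the transition state. The finished ring has C4-C2 measuring 1.51 Å at the product end of the path and O8-C7 measuring 1.34 Å. A length is a distance between atoms, and the question concerns bonding. The charges are IAO charges and the bond orders are of Wiberg's kind, in the IAO basis, at B3LYP-D3(BJ)/def2-SVP. The transition state carries a bond order of 0.30 for C4-C2 at the transition state and a bond order of 0.34 for O8-C7. C4-C2 has covered 30% of the way to its product bond order, and O8-C7 has covered 29% of the way to its product bond order. At the transition state, C4-C2 and O8-C7 are about equally far along. And the bonds that lose order on the way? The same point carries a bond order of 1.36 for C4-S5 at the transition state, a bond order of 2.47 for C2-C7 and a bond order of 1.18 for S5-O8. Where on the path does this lie, and in how many stages do the bonds change? Along the path the bonds change in one stage, and this is an early transition state.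

Does charge pass between the partners there? The calculation assigns a net charge of 0.01 e on partner A at the transition state and a net charge of -0.01 e on partner B at the transition state.

What does it cost to bend each partner into shape, and what does it get back? The setting, unless another is named: electronic energy, ωB97M-V/def2-TZVP//B3LYP-D3(BJ)/def2-SVP, the gas phase, with a barrier measured from the complex of the two partners. The electronic distortion energy of partner A at B3LYP-D3(BJ)/def2-SVP in the gas phase, 10.7 kcal/mol, and that of partner B, 10.2 kcal/mol, are about the same. Against that cost stands an electronic interaction energy of -13.6 kcal/mol between the two distorted partners at the transition state at B3LYP-D3(BJ)/def2-SVP in the gas phase. How high, then, is the climb? The calculation gives a 23.4 kcal/mol barrier above the complex of the two partners, in electronic energy at ωB97M-V/def2-TZVP//B3LYP-D3(BJ)/def2-SVP in the gas phase. And where does the step end? It closes with a -54.6 kcal/mol reaction energy between the minima at the two ends of the path, in electronic energy at ωB97M-V/def2-TZVP//B3LYP-D3(BJ)/def2-SVP in the gas phase.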